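Which bonds have to be made and broken in `O=C(C(F)(F)F)[C:4]1=[CH:7][CH2:10][CH2:6][CH:12]=[CH:5]1.O=C1OC(=O)[CH:13]=[CH:11]1>>O=C(C(F)(F)F)[c:4]1[cH:7][cH:10][cH:6][cH:12][cH:5]1.O=C1OC(=O)[CH2:13][CH2:11]1`, and what sits at the atoms that carry them?

The step drawn here, read from left to right, is a transfer of two hydrogens from a dihydroarene to an alkene, drawn as one step.

Two bonds form, H10-C11 and H6-C13, and two break, H10-C10 and C6-H6: H10 passes from C10 to C11, and H6 passes from C6 to C13. The molecule that gives up these hydrogens is `O=C(C(F)(F)F)[C:4]1=[CH:7][CH2:10][CH2:6][CH:12]=[CH:5]1`, a six-membered carbon ring with the atoms C4, C7, C10, C6, C12 and C5 in that order. It is drawn with one double bond between C4 and C7 and another between C12 and C5. C10 and C6 are neighbouring methylene carbons. C4 bears the trifluoroacetyl group, a carbonyl carbon joined to the ring and to a trifluoromethyl group, and C7, C12 and C5 each carry one hydrogen. The molecule that takes up the hydrogens is maleic anhydride, `O=C1OC(=O)[CH:13]=[CH:11]1`, a five-membered ring of one oxygen, two carbonyl carbons, C11 and C13. C11 and C13 each carry one hydrogen and each is bound to a carbonyl carbon. On the product side, `O=C(C(F)(F)F)[c:4]1[cH:7][cH:10][cH:6][cH:12][cH:5]1` has a benzene ring with the trifluoroacetyl group at C4, and C10 and C6 each carry one hydrogen. C10-C6 gains double-bond character, as do C10-C7 and C6-C12. The other product is succinic anhydride, `O=C1OC(=O)[CH2:13][CH2:11]1`. C11-C13 drops to a single bond, and C11 and C13 are methylene carbons.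

One set of geometries, optimised at B3LYP-D3(BJ)/def2-SVP, serves both levels; by reaction energy is meant the difference between the separate, relaxed molecules of the two sides; the comparison is of electronic energies in the gas phase.

From M06-2X/def2-TZVP to ωB97M-V/def2-TZVP this step's reaction energy goes from -37.3 kcal/mol to -36.8 kcal/mol; the shift is +0.5 kcal/mol.

For this class (42 counted steps), shifts run from +0.4 kcal/mol to +0.8 kcal/mol in eight cases of ten, with a median of +0.6 kcal/mol; this step is among those counted and lies inside that span.

On a further step of the class, add 0.6 kcal/mol to its reaction energy at M06-2X/def2-TZVP to estimate the one at ωB97M-V/def2-TZVP, give or take 0.2 kcal/mol, as far as that span reaches from the median; what the margin covers is the shift's spread among the counted steps, not the error of either level.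

On this step: -37.3 kcal/mol plus 0.6 kcal/mol gives -36.7 kcal/mol; the value computed at ωB97M-V/def2-TZVP is -36.8 kcal/mol; the two values lie 0.1 kcal/mol apart, inside the margin.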